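`COC(=O)[c:4]1nc[cH:1][n:2][n:5]1.CO[C:9]#[CH:8]`

Four bonds have to change in this step: C4-C8 and C1-C9 form, and C4-N5 and N2-C1 break, in `COC(=O)[c:4]1nc[cH:1][n:2][n:5]1.CO[C:9]#[CH:8]>>COC(=O)[c:4]1nc[cH:1][c:9](OC)[cH:8]1.[N:2]#[N:5]`. The step drawn here, read from left to right, is a Diels-Alder reaction of a triazine or pyridazine with an alkyne in which dinitrogen leaves in the same kinetic step. From the saddle point the path followed at this level leads down to the aromatic ring and dinitrogen and passes the bicyclic adduct's geometry without stopping at a minimum.

Here partner A is `COC(=O)[c:4]1nc[cH:1][n:2][n:5]1`, which bears C1, N2, C4 and N5, and partner B is `[CH:8]#[C:9]OC`, which bears C8 and C9. Partner A is a six-membered ring. Within it, N5 is bonded to C4 and N2 is bonded to C1, and N5 and N2 are bonded to each other, so C4 and C1 are joined through that adjacent pair of nitrogens. C4 bears the ester group and C1 bears a hydrogen. In partner B, C9 bears the methoxy group and C8 bears a hydrogen. The drawing therefore joins the ester-bearing carbon to the hydrogen-bearing end of the triple bond, and the methoxy-bearing carbon to C1. N5-N2 ends up in dinitrogen, and C8-C9 starts as the triple bond of partner B.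

The charges are IAO charges and the bond orders are of Wiberg's kind, in the IAO basis, at B3LYP-D3(BJ)/def2-SVP. Three questions are open at the saddle point. Which new bond has come further, C4-C8 beside the ester group or C1-C9 at the methoxy-bearing carbon? Have the two ring bonds to nitrogen begun to give way? Which partner gives up charge?

The optimised saddle point, with a single imaginary frequency of 490i cm-1, shows C4-C8 at 2.22 Å and C1-C9 at 2.15 Å and C4-N5 at 1.39 Å and N2-C1 at 1.38 Å at the transition state. The two ring bonds start from a C4-N5 distance of 1.33 Å at the reactant end of the path and an N2-C1 distance of 1.33 Å. Turning from distances to bond orders, the bond order of C4-C8 at the transition state, 0.31, and that of C1-C9, 0.33, are about the same. In terms of progress, C4-C8 has covered 22% of the way to its product bond order at the transition state, and C1-C9 has covered 25% of the way to its product bond order. On the first question, then, C1-C9 and C4-C8 are about equally far along at the transition state. For the ring bonds, C4-N5 has covered 16% of the way to its product bond order at the transition state, and N2-C1 has covered 15% of the way to its product bond order. The pair of nitrogens and the alkyne carbons appear at this point with a bond order of 1.62 for N5-N2 and a bond order of 2.35 for C8-C9.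

Where does this point lie between the two ends? The four forming and breaking bonds have made 19% of their change in bond order on average, and this is an early transition state. The step carries a synchronicity of 0.86 at the transition state. In what sequence do the changes run? Along the path C1-C9 changes before C4-N5, and along the path N2-C1 lags behind C4-C8. The path runs in two stages through a single transition state, with no minimum between them.

What moves in the imaginary mode? Of the stretching of the four forming and breaking bonds in the imaginary mode, C1-C9 makes up 56%, and of the stretching of the four forming and breaking bonds in the imaginary mode, C4-N5 makes up 2%. As for the charge, partner B has given up 0.06 e of charge at the transition state, and partner A has taken up 0.06 e of charge at the transition state.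

How high is the climb to this saddle point, and where does the step end? Unless something else is named, barriers are counted from the complex of the two partners and given in electronic energy, in the gas phase, at ωB97M-V/def2-TZVP//B3LYP-D3(BJ)/def2-SVP. The calculation gives a 24.7 kcal/mol barrier in electronic energy above the complex of the two partners at ωB97M-V/def2-TZVP//B3LYP-D3(BJ)/def2-SVP in the gas phase. The end of the step lies at a reaction energy of -115.5 kcal/mol in electronic energy between the minima at the two ends of the path at ωB97M-V/def2-TZVP//B3LYP-D3(BJ)/def2-SVP in the gas phase.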